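`COC[CH2:6][OH:8].CC(C)C[N:2]=[CH2:7]`

All right, let us take this slowly and stay with the drawing for a while. On the left-hand molecule, C6 carries the hydroxyl group O8-H8, the hydrogen H6, and a methylene group that leads on to a methoxy group. On the right-hand molecule, N2 carries a branched chain of four carbons and is doubly bonded to C7, a methylene end with two hydrogens and no other group. Here is the whole step with labels on the reacting atoms: `COC[CH2:6][OH:8].CC(C)C[N:2]=[CH2:7]>>COC[CH:6]=[O:8].CC(C)C[NH:2][CH3:7]`.

The step drawn here, read from left to right, is an uncatalysed transfer of two hydrogens from an alcohol to an imine.

Now we count on the board. Two bonds form, H6-C7 and H8-N2, and two bonds break, H6-C6 and O8-H8. Read that way, H6 moves from C6 to C7 and H8 moves from O8 to N2, each from the left-hand molecule to the right-hand one. In the same step C6-O8 rises to a double bond and C7-N2 drops to a single bond. On the right, C7 ends up as a methyl group on N2, and N2 keeps its branched chain and now holds the former H8. On the left, C6 keeps its methylene neighbour, and the methoxy group stays where it is drawn.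

Before we walk along the path, we pin down two conventions. The setting, unless another is named: electronic energy, B3LYP-D3(BJ)/def2-SVP, the gas phase, with a barrier measured from the complex of the two partners. By bond order is meant the Wiberg bond order in the IAO basis, by charge the IAO charge.

Our eyes go to H8 with its neighbours O8 and N2, and to H6 with its neighbours C6 and C7. Once 7% of the stretch of the path in which the bonds change lies behind, the electronic energy at B3LYP-D3(BJ)/def2-SVP in the gas phase has come to 14.3 kcal/mol above the complex of the two partners; H6-C7 measures 1.86 Å (bond order 0.06), H8-N2 measures 1.61 Å (0.16), H6-C6 measures 1.11 Å (0.87), O8-H8 measures 0.99 Å (0.71). We stay with the same four bonds, H6-C7, H8-N2, H6-C6 and O8-H8. Once 45% of that stretch lies behind, the energy has come to 29.4 kcal/mol; H6-C7 measures 1.53 Å (bond order 0.32), H8-N2 measures 1.14 Å (0.60), H6-C6 measures 1.26 Å (0.60), O8-H8 measures 1.37 Å (0.29).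

Where does the transition state lie? The transition state is reached at 45% of the stretch of the path in which the bonds change. How high is the barrier above the complex of the two partners? The climb comes out as a 29.4 kcal/mol barrier in electronic energy above the complex of the two partners at B3LYP-D3(BJ)/def2-SVP in the gas phase. Right beside it stands a 36.2 kcal/mol barrier in electronic energy above the complex of the two partners at ωB97M-V/def2-TZVP//B3LYP-D3(BJ)/def2-SVP in the gas phase. And how far have the four forming and breaking bonds come at the transition state? At the transition state the four forming and breaking bonds stand, on average, at 49% of their change in bond order; under 40% counts as early and over 60% as late, so it is central; the per cent of the stretch measures something else, the place on the way. The path has a single stage.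

At 45% of the stretch of the path in which the bonds change, the path is not yet at its end: the energy there lies 31.3 kcal/mol above the minimum at the product end of the path. The step has a reaction energy of -1.9 kcal/mol in electronic energy between the minima at the two ends of the path at B3LYP-D3(BJ)/def2-SVP in the gas phase.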